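How high is the barrier of this step? Before you reach for any figure, turn to the drawing and read its labels with care: `[Pd+:5]([c:1]1c(C(N2CC(=O)N(CC2)C2CCCC2)=O)nc2n1c(C1CC1)cs2)(<-[OH:2][B-:4]1(OCCO1)[c:6]1ccc(cc1)F)<-[P:3](C(C)C)(C(C)C)C(C)C>>[Pd:5]([c:6]1ccc(cc1)F)([c:1]1c(C(N2CC(=O)N(C3CCCC3)CC2)=O)nc2n1c(C1CC1)cs2)(<-[OH:2][B:4]1OCCO1)<-[P:3](C(C)C)(C(C)C)C(C)C`. The step is an aryl transfer from boron to palladium (a transmetalation). Start at Pd5, the metal in the middle of the picture. It carries C1, a ring carbon of a fused pair of imidazole and thiazole rings; that ring pair bears a cyclopropyl group and an amide leading to a piperazinone, which has a cyclopentyl group on its far nitrogen. Pd5 also holds P3 and O2, and O2 leads on to B4. Boron sits inside a ring closed by an ethylene chain through its oxygens, and it also holds C6 of a para-fluorophenyl group. That aryl group is the traveller. The origin of both energies and geometries is OrbMol v2, a neural network potential. Which phosphine are you looking at? P3 belongs to triisopropylphosphine. Where does the traveller sit at the outset? The drawing leaves it out, but C6 bridges B4 and Pd5 from the start. And what changes in the step? Pd5-C6 forms and C6-B4 breaks. How do the atoms around the metal arrange themselves on the way? At the transition state the four atoms on Pd5 pair off, C6 across from P3 and O2 across from C1. At the transition state the angle P3-Pd5-C6 is 176°, after the step 173°. Now follow the traveller at its new home: Pd5-C6 runs from 2.33 Å through 2.14 Å at the saddle to 2.04 Å. Turn to the tie it leaves behind: before the step C6-B4 is 1.64 Å, at the saddle point 1.98 Å. What happens to the remaining contacts at the metal? Pd5-O2 is 2.11 Å before the step and 2.15 Å at the saddle point. Pd5-P3 is 2.34 Å in the transition state, against 2.28 Å before the step and 2.42 Å after the step. And what becomes of the shape at boron? The total of the angles between the oxygens at B4 reads 341° at the saddle point, against 324° before the step and 360° after the step. Now return to the opening question. Gas-phase electronic energy is meant, measured from the first minimum, where nothing else is named. The answer is a barrier of 9.6 kcal/mol in electronic energy. The barrier comes from a single starting conformer. Add the thermal terms and you arrive at a free energy barrier of 8.3 kcal/mol at 298 K (Grimme's treatment of low modes). The final form, for its part, faces a barrier of 11.8 kcal/mol in electronic energy for the way back. The potential imitates ωB97M-V in def2-TZVPD. Where does the walk leave you? Counted from the start, the final form is 2.2 kcal/mol lower in electronic energy. In free energy at 298 K the end lies at -3.2 kcal/mol against the start. This is a single step of the cycle, from a complex taken as formed.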